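On seeing `Clc1ccccc1[N:6]=[N+:2]=[N-:7].FC(F)(F)C[C:5]#[CH:8]>>FC(F)(F)C[c:5]1[n:6](-c2ccccc2Cl)[n:2][n:7][cH:8]1`, the forecaster thought that the azide would bring three atoms and the alkyne two to a new ring. As drawn, from left to right, this step is a 1,3-dipolar cycloaddition of an azide to an alkyne. Partner A is `[N-:7]=[N+:2]=[N:6]c1ccccc1Cl`, which bears N2, N6 and N7, and partner B is `[CH:8]#[C:5]CC(F)(F)F`, which bears C5 and C8.

In the drawing, N6 carries the ortho-chlorophenyl ring and N7 is the free end of the azide. C5 carries the trifluoroethyl group and C8 carries the terminal hydrogen. N6-C5 and N7-C8 are the two bonds that form, and the product has the aryl ring and the trifluoroethyl group on neighbouring ring atoms.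

The forecaster mistook N7 for the more nucleophilic end of the azide, which is in fact the substituted nitrogen N6, and reasoned that N7 was the easier one to reach. It reasoned that C8 was the more accessible alkyne carbon, so that N7-C8 should be the more advanced of the two new bonds. N6-C5 was expected to be the longer contact because, on that mistaken view of the azide, N6 should be the weaker donor, and because the aryl ring and the trifluoroethyl group should get in each other's way. The forecaster thought the ortho chlorine would twist the aryl ring and stretch N6-C5 a little further. The forecaster argued that the azide must bend on the way to the transition state and that the new ring would repay nothing yet. It pictured a central transition state with both new bonds partly formed.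

Now to the optimised structure, where the first thing a chemist asks is how close the reacting atoms have come. The path has a single stage. The contact at the aryl nitrogen comes in with N6-C5 at 2.22 Å at the transition state. The forecast of 2.32 Å for N6-C5 was 0.10 Å too long, which counts as a hit. The contact at the terminal carbon stands with N7-C8 at 2.11 Å. The forecast of 2.16 Å for N7-C8 was 0.05 Å too long, which counts as a hit. For scale, the finished ring has N6-C5 at 1.37 Å at the product end of the path and N7-C8 at 1.36 Å.

How much real bonding is there at those distances? The charges are IAO charges and the bond orders are of Wiberg's kind, in the IAO basis, at B3LYP-D3(BJ)/def2-SVP. The new contacts carry an N6-C5 bond order of 0.25 at the transition state and an N7-C8 bond order of 0.33. Inside the two partners, the old multiple bonds stand at an N2-N7 bond order of 2.13 and a C5-C8 bond order of 2.53. N6-C5 has made 20% of its change in bond order, and N7-C8 has made 25% of its change in bond order. The two forming bonds have made 23% of their change in bond order on average. The pair shows a synchronicity of 0.90 at the transition state. On the look of the structure, the blind forecast that the transition state would be central does not hold: this is an early transition state.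

How much charge has moved between the molecules? The calculation has a net charge of -0.02 e on partner A at the transition state and a net charge of 0.02 e on partner B at the transition state.

That leaves the energy. The setting, unless another is named: electronic energy, ωB97M-V/def2-TZVP//B3LYP-D3(BJ)/def2-SVP, the gas phase, with a barrier measured from the separated molecules. Across the arrow the step shows a -74.9 kcal/mol reaction energy in electronic energy between the separate, relaxed molecules of the two sides at ωB97M-V/def2-TZVP//B3LYP-D3(BJ)/def2-SVP in the gas phase. What does it cost to reach the transition state? Bending each molecule into shape is one part of the bill, and the electronic distortion energy of partner B at B3LYP-D3(BJ)/def2-SVP in the gas phase, 8.1 kcal/mol, is smaller than that of partner A, 18.4 kcal/mol. The 18.4 kcal/mol of electronic energy to distort partner A, the 8.1 kcal/mol of electronic energy to distort partner B and the electronic interaction energy of -14.2 kcal/mol between them add up to the barrier of 12.3 kcal/mol in electronic energy above the separated molecules at B3LYP-D3(BJ)/def2-SVP in the gas phase. The reference figure for the climb is a barrier of 17.1 kcal/mol in electronic energy above the separated molecules at ωB97M-V/def2-TZVP//B3LYP-D3(BJ)/def2-SVP in the gas phase. The blind forecast of 26.0 kcal/mol for the barrier in electronic energy above the separated molecules at ωB97M-V/def2-TZVP//B3LYP-D3(BJ)/def2-SVP in the gas phase was 8.9 kcal/mol too high.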